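In `C[c:7]1[n:9][n:6][cH:3][n:2][n:5]1.CS[C:4]#[C:8]C>>CS[C:4]1=[C:8](C)[C@H:3]2[N:6]=[N:9][C@:7]1(C)[N:5]=[N:2]2`, the bonds that have to be made are C7-C4 and C3-C8, and no connection between two atoms has to be broken outright. As drawn, from left to right, this step is a Diels-Alder reaction of an azine with an alkyne. On the left stands a six-membered azine ring of four nitrogen and two carbon atoms, beside an alkyne that carries a methylthio group at one end and a methyl group at the other. On the right stands a single bicyclic molecule. In the ring, C7 bears a methyl group and C3 a hydrogen; in the alkyne, C4 bears the methylthio group through its sulfur and C8 bears the methyl group. The new bonds pair the methyl-bearing ring carbon C7 with the sulfur-bearing alkyne carbon C4, and the hydrogen-bearing ring carbon C3 with the methyl-bearing alkyne carbon C8. C4-C8, a triple bond on the left, is a double bond on the right. C7-N5, C7-N9, N2-C3 and N6-C3 each drop to a single bond, while N5-N2 and N9-N6 each rise to a double bond. C3 and C7, each bonded to four atoms on the right and drawn with a defined configuration, are the bridgeheads of the product, linked by three two-atom bridges: C4-C8, N5-N2 and N9-N6. In this class two molecules become one; a reaction energy here is the product side's energy less the reactant side's, taken between the separate, relaxed molecules of the two sides; geometries, harmonic frequencies and energies are all computed at B3LYP-D3(BJ)/def2-SVP in the gas phase; each species counts as an ideal gas at 1 atm, 298.15 K; what is called the entropy term is minus the temperature times the change of entropy: plus where entropy is lost, minus where it is gained. The correction of this step is +18.3 kcal/mol: its reaction energy is -39.2 kcal/mol in electronic energy and -20.9 kcal/mol in free energy. By itself the entropy term is +16.5 kcal/mol: of two molecules' translation and rotation only one molecule's is left in the product; the remaining +1.8 kcal/mol of the correction comes from zero-point energy and thermal enthalpy. Taking every class together, over 30,148 computed steps in which two molecules become one, none larger than 28 non-hydrogen atoms, the corrections have their median at +18.1 kcal/mol; +16.0 kcal/mol to +19.8 kcal/mol holds four in five; for a similar step of a class not counted here the rule by the count of molecules says: add 18.1 kcal/mol to its electronic reaction energy; margin 2.1 kcal/mol. That margin comes from the classes counted, most of them cycloadditions, and does not hold for every class: many steps that join two molecules add only about 15 kcal/mol. Counting this class alone, 182 steps give a median correction of +17.7 kcal/mol, four in five between +15.7 kcal/mol and +19.3 kcal/mol; this step lies inside that range. To estimate the reaction energy in free energy of a further step of this class, add 17.7 kcal/mol to its electronic reaction energy and allow a margin of 2.0 kcal/mol, that range's farthest reach from its median, which covers at least four in five of the counted steps; it is the correction's spread that the margin measures: how accurate the reaction energy is at this level is another matter. On this step the rule by the count of molecules gives -21.1 kcal/mol against -20.9 kcal/mol computed: 0.2 kcal/mol apart, inside the count's margin of 2.1 kcal/mol. With the class known, -39.2 kcal/mol plus 17.7 kcal/mol comes to -21.5 kcal/mol, which leaves 0.6 kcal/mol to the computed -20.9 kcal/mol, inside the class's margin of 2.0 kcal/mol; on this step the rule by the count of molecules is the closer of the two.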